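Which groups sit on the reacting atoms of `CC(=O)[C:4]#[N+:6][N-:9]C.c1csc([CH:2]=[O:8])c1>>CC(=O)[C:4]1=[N:6][N:9](C)[C@H:2](c2cccs2)[O:8]1`? In `C[N-:9][N+:6]#[C:4]C(C)=O`, C4 carries an acetyl group, bonded to it through the acetyl carbonyl carbon. N9 at the other end of the chain carries a methyl group. N6 stands between these two atoms, bonded to both, and bears no group of its own. As drawn, C4-N6 is a triple bond, N6 has the formal positive charge and N9 the formal negative charge.

What does the other molecule bring? `[O:8]=[CH:2]c1cccs1` is an aldehyde. Its carbonyl carbon, C2, is double-bonded to O8 and carries one hydrogen and a thiophene ring. That ring is attached to C2 through a ring carbon bonded to sulfur, so the sulfur atom stands two bonds away from C2. O8 carries no other group.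

The step drawn here, read from left to right, is a 1,3-dipolar cycloaddition of a nitrile imine to a carbonyl group.

Which bonds change between the drawn ends? Two bonds form. C4-O8 joins the carbon of the acetyl-bearing end to the aldehyde oxygen. N9-C2 joins the methyl-bearing nitrogen to the aldehyde carbon. In the drawing of the product, C4-N6 drops to a double bond and O8-C2 drops to a single bond. The formal charges of the first molecule are gone from `CC(=O)C1=NN(C)[C@H](c2cccs2)O1`.

What does the product carry, and where? Its new ring runs from C4 to N6, on to N9 and C2, then through O8 back to C4. The acetyl group stays on C4, which now has O8 as a neighbour. The methyl group stays on N9, which is now bonded to C2. C2 keeps its hydrogen and its thiophene ring and has four different neighbours, and the product is drawn with one configuration at this carbon.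

What holds the reacting atoms at the saddle point? There, C4, N6, N9, C2 and O8 form a ring of five atoms, closed by the two forming bonds.

How far have C4-O8 and N9-C2 come at that point, and where does this step stand among the steps of its class?

How far a bond has come means the share that it has made of its change in Wiberg bond order between the path's two ends; energies are electronic, at B3LYP-D3(BJ)/def2-SVP, in the gas phase, counted from the complex of the two partners. The step has a barrier of 12.7 kcal/mol and a reaction energy of -31.8 kcal/mol. At the saddle point C4-O8 measures 2.05 Å (bond order 0.27) and N9-C2 measures 2.20 Å (bond order 0.28). On the mean the two forming bonds have come 28% of their way at the saddle point; the 54 steps of its class computed alike show a median of 26%, eight of ten between 25% and 29%: this step lies at the upper edge of that span, within a point of its end. These steps split at their median reaction energy, -42.9 kcal/mol: the more downhill half has its saddle points at a median of 26%, the other half at 27%: within a point of each other: in this class the two halves do not part; this step is of the less downhill half. The 154 classes computed alike, cut in three by their median reaction energies: in the most downhill third (-108.0 kcal/mol to -35.0 kcal/mol) the classes' saddle points lie at a median of 26%, in the middle third at 39%, in the third at the uphill end (-10.0 kcal/mol to +38.3 kcal/mol) at 51%; this step's class, at -42.9 kcal/mol, is of the first third; for related steps textbooks know this direction, the more downhill the earlier the saddle point, as the Hammond postulate. A next step of this step's class has 3 points to allow for around the class's median: eight of ten or more of its steps keep within that. On the same geometries the more reliable ωB97M-V/def2-TZVP gives this step a reaction energy of -41.5 kcal/mol. At ωB97M-V/def2-TZVP the median reaction energy for this step's class would be about -51 kcal/mol in place of -42.9 kcal/mol.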